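Start at the reactant end and take nothing on trust. Here is the reaction as drawn: `C[C:6]#[N+:7][S-:5].C[C:4](C)=[CH:2]c1ccco1>>C[C:6]1=[N:7][S:5][C:4](C)(C)[C@H:2]1c1ccco1`. What does each partner bring? In `C[C:6]#[N+:7][S-:5]` a methyl group is bonded to C6, C6 is triple-bonded to N7, and N7, with a positive formal charge, is bonded to S5, with a negative formal charge. In `C[C:4](C)=[CH:2]c1ccco1` C4 bears two methyl groups and is double-bonded to C2, and C2 bears one hydrogen and the furan ring.

As drawn, from left to right, this step is a 1,3-dipolar cycloaddition of a nitrile sulfide to an alkene.

Which atom of one partner ends up on which atom of the other? The drawn product settles that much. C6 is now bonded to C2, and S5 is now bonded to C4. Two new bonds therefore have to appear: C6-C2 forms and S5-C4 forms. C2-C4 drops to a single bond. C6-N7, triple as drawn in the reactant, stands double in the product. The drawn product has a five-membered ring.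

The drawing names the bonds and leaves their path open. Any claim about that path needs a footing. The level is B3LYP-D3(BJ)/def2-SVP in the gas phase and the energies are given in electronic energy, unless something else is named; a barrier is counted from the complex of the two partners. Bond orders are Wiberg bond orders in the IAO basis.

Now look at the atoms that must bond. How far is C6 from C2, and S5 from C4? 4% into the stretch of the path in which the bonds change, the electronic energy at B3LYP-D3(BJ)/def2-SVP in the gas phase stands at 10.9 kcal/mol above the complex of the two partners; C6-C2 is 2.66 Å long (bond order 0.04), S5-C4 is 2.93 Å long (0.07).

Where does the transition state lie? The transition state comes at 36% of the stretch of the path in which the bonds change. Judged by how far the bond changes have come, the transition state is early.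

How high does it stand? The calculation gives a barrier in electronic energy above the complex of the two partners at B3LYP-D3(BJ)/def2-SVP in the gas phase that comes to 17.6 kcal/mol. Right beside it stands a barrier in electronic energy above the complex of the two partners at ωB97M-V/def2-TZVP//B3LYP-D3(BJ)/def2-SVP in the gas phase that comes to 19.5 kcal/mol.

A sceptic asks next about the two new bonds. Does the path split C6-C2 and S5-C4 into separate stages? Along the path the bonds change in one stage. Do the two bonds at least stand level at the transition state? S5-C4 and C6-C2 are about equally far along at the transition state. And where along the stretch does each one reach its midpoint? C6-C2 is half changed at 49% of the stretch of the path in which the bonds change, and S5-C4 is half changed at 51% of that stretch.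

One more test of C6-C2 and S5-C4 remains. What lengths and bond orders do they have well past the transition state, and where does the energy stand there? 75% into the stretch of the path in which the bonds change, the electronic energy at B3LYP-D3(BJ)/def2-SVP in the gas phase stands at 2.5 kcal/mol below the complex of the two partners; C6-C2 is 1.72 Å long (bond order 0.83), S5-C4 is 2.37 Å long (0.71). The point at 75% of that stretch is not the path's end: its energy stands 25.0 kcal/mol above the minimum at the product end of the path. The calculation finds a reaction energy of -27.5 kcal/mol in electronic energy between the minima at the two ends of the path at B3LYP-D3(BJ)/def2-SVP in the gas phase. With the geometries unchanged, a better level, ωB97M-V/def2-TZVP, gives this step a reaction energy of -38.8 kcal/mol.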